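Notes to self on the bond bookkeeping of `C1COC([C:6]([CH2:2][CH2:9][CH:5]=[CH2:3])=[CH2:8])O1>>C1COC([C:6](=[CH2:2])[CH2:8][CH2:3][CH:5]=[CH2:9])O1`. C3-C8 forms, joining the two terminal methylene carbons of the two alkenes. C9-C2 breaks, the single bond in the middle of the chain that links them. Around these two, C5-C9 and C2-C6 each rise to a double bond, while C3-C5 and C6-C8 each drop to a single bond. The dioxolane ring hangs on C6 on both sides of the arrow and none of its own bonds change. Written without labels, reactant and product are the same molecule, `C=CCCC(=C)C1OCCO1`, so the step only swaps which carbons play which role.

At the saddle point the reacting atoms C3, C5, C9, C2, C6 and C8 make up a ring of six atoms, in a chair shape.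

Conventions before any energy: the level is B3LYP-D3(BJ)/def2-SVP in the gas phase and the energies are given in electronic energy, unless something else is named; a barrier is counted from the reactant at its lowest located minimum. The saddle point and the minima on both sides were optimised at that level only, and the other levels are single points on those same geometries.

How high is the climb at the geometry's own level? The saddle point comes with a barrier in electronic energy above the reactant at its lowest located minimum at B3LYP-D3(BJ)/def2-SVP in the gas phase that comes to 32.2 kcal/mol. What does the step give back? The result is a reaction energy in electronic energy between the separate, relaxed molecules of the two sides at B3LYP-D3(BJ)/def2-SVP in the gas phase that comes to 0.0 kcal/mol.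

What does a second name on the small basis set do to this number? The single points yield a barrier in electronic energy above the reactant at its lowest located minimum at PBE0-D3(BJ)/def2-SVP//B3LYP-D3(BJ)/def2-SVP in the gas phase that comes to 32.7 kcal/mol. As for the shift, set against B3LYP-D3(BJ)/def2-SVP, PBE0-D3(BJ)/def2-SVP//B3LYP-D3(BJ)/def2-SVP moves the barrier, counted from the reactant at its lowest located minimum, by 0.5 kcal/mol, which counts as about the same, both in electronic energy in the gas phase. For the two sides I note a reaction energy in electronic energy between the separate, relaxed molecules of the two sides at PBE0-D3(BJ)/def2-SVP//B3LYP-D3(BJ)/def2-SVP in the gas phase that comes to 0.0 kcal/mol.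

And the third level in the set? Here I get a barrier in electronic energy above the reactant at its lowest located minimum at ωB97X-D/def2-TZVP//B3LYP-D3(BJ)/def2-SVP in the gas phase that comes to 37.3 kcal/mol. The two sides show a reaction energy in electronic energy between the separate, relaxed molecules of the two sides at ωB97X-D/def2-TZVP//B3LYP-D3(BJ)/def2-SVP in the gas phase that comes to 0.0 kcal/mol. For the shift to keep in mind when quoting this saddle point, set against B3LYP-D3(BJ)/def2-SVP, ωB97X-D/def2-TZVP//B3LYP-D3(BJ)/def2-SVP raises the barrier, counted from the reactant at its lowest located minimum, by 5.1 kcal/mol, both in electronic energy in the gas phase.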